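Look first at what sits on the reacting atoms. In `Cl[C:6]#[N+:1][O-:9]` the carbon C6 carries a chlorine, and the chain runs on through N1 to the oxygen O9. In `C[C:5](C)=[CH:2]c1ccccc1` the carbon C2 carries a phenyl ring and a hydrogen, while C5 carries two methyl groups. Which bonds are new? C6-C2 forms and O9-C5 forms, and this gives the ring of `C[C:5]1(C)[O:9][N:1]=[C:6](Cl)[C@@H:2]1c1ccccc1`. At the transition state the reacting atoms make a ring of five.

How high would you put the climb from the drawings alone? The forecaster reasoned that the chlorine would make the first partner take electrons more readily, and that this should suit a double bond fed by the phenyl ring. It thought that the three groups on the double bond would push the barrier up against a simpler styrene. The forecaster judged that two pi bonds traded for two sigma bonds should release much energy, and it expected the lost link between double bond and phenyl ring to trim that release.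

Now you need a convention: energies are given in electronic energy at ωB97M-V/def2-TZVP//B3LYP-D3(BJ)/def2-SVP in the gas phase, unless something else is named, and a barrier is counted from the separated molecules. The saddle point then stands at a barrier in electronic energy above the separated molecules at ωB97M-V/def2-TZVP//B3LYP-D3(BJ)/def2-SVP in the gas phase that comes to 8.1 kcal/mol. On the height of the climb, the blind forecast of 13.5 kcal/mol for the barrier in electronic energy above the separated molecules at ωB97M-V/def2-TZVP//B3LYP-D3(BJ)/def2-SVP in the gas phase lies 5.4 kcal/mol over the calculated value. The product side lies at a reaction energy in electronic energy between the separate, relaxed molecules of the two sides at ωB97M-V/def2-TZVP//B3LYP-D3(BJ)/def2-SVP in the gas phase that comes to -63.7 kcal/mol. The blind forecast of -44.0 kcal/mol for the reaction energy in electronic energy between the separate, relaxed molecules of the two sides at ωB97M-V/def2-TZVP//B3LYP-D3(BJ)/def2-SVP in the gas phase lies 19.7 kcal/mol over the calculated value.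

What happens when you change the kind of energy? Going from electronic energy to electronic energy with zero-point energy at B3LYP-D3(BJ)/def2-SVP in the gas phase moves the barrier, counted from the separated molecules, by 0.5 kcal/mol, which counts as about the same. The enthalpy of activation is the difference in enthalpy between the saddle point and the starting point of the count. For this step, going from electronic energy to enthalpy at B3LYP-D3(BJ)/def2-SVP in the gas phase moves the barrier, counted from the separated molecules, by 0.2 kcal/mol, which counts as about the same. With free energy you get a barrier in free energy (harmonic, 1 atm) above the separated molecules at ωB97M-V/def2-TZVP//B3LYP-D3(BJ)/def2-SVP in the gas phase that comes to 22.0 kcal/mol. Treat the low modes after Grimme and take the other standard state, and the same saddle point has a barrier in free energy (low modes after Grimme, 1 M) above the separated molecules at ωB97M-V/def2-TZVP//B3LYP-D3(BJ)/def2-SVP in the gas phase that comes to 19.6 kcal/mol.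

From where else can you count? The two partners form a complex, and from there the calculation finds a barrier in electronic energy above the complex of the two partners at ωB97M-V/def2-TZVP//B3LYP-D3(BJ)/def2-SVP in the gas phase that comes to 14.3 kcal/mol. In free energy that same starting point yields a barrier in free energy (low modes after Grimme, 1 M) above the complex of the two partners at ωB97M-V/def2-TZVP//B3LYP-D3(BJ)/def2-SVP in the gas phase that comes to 15.3 kcal/mol.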